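`Fc1ccc([C:6]2=[C:7](Cl)[C:10](=[O:1])[C:3](=[O:8])[O:4]2)cc1>>[O+:8]#[C-:3].Fc1ccc([C:6](=[O:4])[C:7](Cl)=[C:10]=[O:1])cc1`

`F[C:6]1=[C:7](Cl)[C:10](=[O:1])[C:3](=[O:8])[O:4]1>>[O+:8]#[C-:3].F[C:6](=[O:4])[C:7](Cl)=[C:10]=[O:1]`

The two reactions shown share their class: either one, taken from left to right as drawn, is a loss of carbon monoxide from a furan-2,3-dione to an alpha-oxoketene.

One change between the two structures: C6 carries a 4-fluorophenyl group in the 4-fluorophenyl member and a fluorine atom in the fluoro member. Left-hand side of each reaction: one molecule, a five-membered ring. Ring atoms in order: O4, C3, C10, C7, C6, closing on O4. Outside the ring, C3 carries O8, C10 carries O1, and C7 carries a chlorine atom. Right-hand side: two molecules. One is C3 and O8 alone, with a formal charge on each atom. The other is an open chain of O4, C6, C7, C10 and O1, with the changed group on C6 and the chlorine atom on C7.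

Now the bonds, the same in both members. Two bonds break, O4-C3 and C3-C10, and the ring is gone. No bond joins atoms that stood apart on the left. Between atoms that remain joined, O4-C6 rises to a double bond, C10-C7 rises to a double bond, C7-C6 drops to a single bond, and C3-O8 rises to a triple bond.

On both sides the changed group sits on C6, an atom whose own bonds change, and C6 is next to O4, an end of the broken O4-C3. In the fluoro member the fluorine atom is bonded directly to C6. In the 4-fluorophenyl member a benzene ring carbon is bonded to C6, and the fluorine atom stands on the ring position opposite that carbon.

For both members the reaction energy is taken between the separate, relaxed molecules of the two sides, right-hand side less left-hand side; the same structures, those optimised in the gas phase, are used in both media; the reaction energies compared are electronic ones, from the single level B3LYP-D3(BJ)/def2-SVP; lower means more negative or less positive, and a lower member is named only where the two differ by more than 1.0 kcal/mol.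

In the gas phase, 29.0 kcal/mol is computed as the reaction energy of the 4-fluorophenyl member, 8.6 kcal/mol as that of the fluoro member: the fluoro member is lower in reaction energy by 20.4 kcal/mol.

For the reaction energy in a conductor-like polarizable continuum model of acetonitrile the calculation returns 31.2 kcal/mol for the 4-fluorophenyl member and 9.5 kcal/mol for the fluoro member: the fluoro member is lower in reaction energy by 21.7 kcal/mol.

The fluoro member's reaction energy less the 4-fluorophenyl member's equals the energy of an exchange on paper, in which the fluoro member's reaction runs forwards and the 4-fluorophenyl member's backwards.

The shifts from the gas phase to the conductor-like model of acetonitrile are +2.2 kcal/mol (the 4-fluorophenyl member) and +0.9 kcal/mol (the fluoro member); the difference between the two changes by 1.3 kcal/mol, from -20.4 kcal/mol to -21.7 kcal/mol.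

From 235 reactions of this class 341 pairs were formed and counted: one reaction energy shifts by 1.7 kcal/mol and a pair's difference by 0.4 kcal/mol (median sizes); in eight pairs out of ten the difference changes by 1.0 kcal/mol at most; a lower member is named in the gas phase in 196 pairs; in the conductor-like model of acetonitrile that member stays lower in 185, gives way in 1, and the call is too close in 10; this pair is part of that count.

Looking ahead to the next pair of this class, estimate the difference in the conductor-like model of acetonitrile by the one in the gas phase; eight times out of ten the two lie within 1.0 kcal/mol; in 185 of the 196 ranked pairs the lower member stays the same; for a single reaction energy the median shift is 1.7 kcal/mol, two times the difference's 0.4 kcal/mol or more; agreement between the two settings is counted; the accuracy of the continuum model is a separate matter.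

For this pair the rule is off by 1.3 kcal/mol, a miss outside the 1.0 kcal/mol that covers eight pairs in ten; and the fluoro member keeps the lower reaction energy from the gas phase to the conductor-like model of acetonitrile.

How often such an estimate holds was counted on some computed cases of the class; for further cases it may hold less often.

With the geometries unchanged, a better level, ωB97M-V/def2-TZVP, gives gas-phase reaction energies of +20.5 kcal/mol for the 4-fluorophenyl member and +2.3 kcal/mol for the fluoro member.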